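Question: in the step `C[C:6](=[O:7])[O:1][CH2:4][CH:5]1CCCC1>>C[C:6]([OH:7])=[O:1].C1CC[C:5](=[CH2:4])C1`, which bonds change between the named atoms, and how high is its barrier?

Answer: the reactant is cyclopentylmethyl acetate. Its carbonyl carbon C6 bears a methyl group, the carbonyl oxygen O7 and the ester oxygen O1. O1 is joined to the methylene carbon C4, and C4 is joined to C5, a carbon of a saturated five-membered ring.

As drawn, from left to right, this step is an ester pyrolysis (syn elimination of an acid from a carboxylic or carbonic ester).

C5 bears one hydrogen, H5, and is joined to two ring methylene carbons besides C4. C4 bears two hydrogens and no further substituent. The ring carries no group other than this arm, and it holds no heteroatom. O1 has two single bonds, to C6 and to C4, and O7 has one double bond, to C6. H5 stands on the carbon next but one to O1, and in the reactant H5 and O7 are not bonded. The methyl group on C6 and the four ring methylene groups bear no labels, and no bond to them changes.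

Two bonds break, H5-C5 and C4-O1, and the loss of C4-O1 splits the ester into two molecules. On the acid side, H5-O7 forms, O1-C6 rises to a double bond and C6-O7 drops to a single bond. This gives acetic acid, in which O1 is now the carbonyl oxygen and O7 the hydroxyl oxygen bearing H5. On the ring side, C5-C4 rises to a double bond. This gives methylenecyclopentane, in which the five-membered ring remains and C4 is an exocyclic methylene carbon. At the saddle point the reacting atoms form a ring of six atoms: O7, H5, C5, C4, O1 and C6.

On geometries from B3LYP-D3(BJ)/def2-SVP throughout: electronic energies in the gas phase, with barriers from the reactant at its lowest located minimum.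

This step's barrier reads 48.8 kcal/mol at B3LYP/def2-SVP and 48.2 kcal/mol at B3LYP-D3(BJ)/def2-SVP, a move by -0.6 kcal/mol.

Of its class 48 steps are computed alike: for them that move has a median of -0.4 kcal/mol, and eight of ten lie between -1.2 kcal/mol and +0.4 kcal/mol: this step lies inside that span.

A small median move, -0.4 kcal/mol: on a next step of this class computed alike allow for 0.8 kcal/mol around the barrier at B3LYP/def2-SVP with the median added: so near the sum came to the barrier at B3LYP-D3(BJ)/def2-SVP in eight of ten or more of these steps.

Tried on this step: 48.4 kcal/mol expected, 48.2 kcal/mol found at B3LYP-D3(BJ)/def2-SVP: off by 0.2 kcal/mol, inside the allowance.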